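`CO[C:3](=[O:9])[CH-:6][N+:1]#[C:2]c1ccc(C(C)=O)cc1>>CO[c:3]1[o:9][c:2](-c2ccc(C(C)=O)cc2)[n:1][cH:6]1`

`CO[C:3](=[O:9])[CH-:6][N+:1]#[C:2]c1ccc(F)cc1>>CO[c:3]1[o:9][c:2](-c2ccc(F)cc2)[n:1][cH:6]1`

The two reactions drawn here belong to one class: read from left to right, each is a ring closure of a C-acyl nitrile ylide to an oxazole.

The same five atoms react in both molecules: C3, O9, C6, N1 and C2. In each reactant, an open chain, C3 carries a methoxy group, is double-bonded to O9 and is bonded to C6. C6 bears one hydrogen and the formal negative charge. N1, bonded to C6, bears the formal positive charge and is triple-bonded to C2. As drawn, one new bond forms, C2-O9, and none breaks; it closes a five-membered ring of O9, C2, N1, C6 and C3. In the same step C3-O9 drops to a single bond and C6-C3 rises to a double bond, while C2-N1, triple in the ylide, is drawn double in the ring. The group that differs is the aryl group on C2, an atom that gains a bond. In the 4-acetylphenyl member it is a benzene ring with an acetyl group para to C2; in the 4-fluorophenyl member it is a benzene ring with a fluorine atom at that position. The point of difference thus stands further off from the reacting atoms, on the ring carbon opposite the one bonded to C2. The products are oxazoles with the methoxy group on C3, a hydrogen on C6 and the aryl group on C2, and they carry no formal charges.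

All barriers here are electronic energies from one level, B3LYP-D3(BJ)/def2-SVP; no lower barrier is named where the two lie within 1.0 kcal/mol; the energies in both media rest on the geometries optimised in the gas phase; the zero of both barriers is the reactant at its lowest located minimum.

The 4-acetylphenyl member's barrier stands at 6.0 kcal/mol and the 4-fluorophenyl member's at 7.1 kcal/mol in the gas phase, a gap of 1.1 kcal/mol with the 4-acetylphenyl member as the lower.

The 4-acetylphenyl member comes to a barrier of 8.4 kcal/mol in a conductor-like polarizable continuum model of acetonitrile, the 4-fluorophenyl member to one of 9.3 kcal/mol; the gap, 0.9 kcal/mol, is too close to call.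

Going from the gas phase to the conductor-like model of acetonitrile, the barrier of the 4-acetylphenyl member moves by +2.4 kcal/mol, that of the 4-fluorophenyl member by +2.2 kcal/mol; the gap, the 4-fluorophenyl member's barrier less the 4-acetylphenyl member's, goes from +1.1 kcal/mol to +0.9 kcal/mol: a move of 0.2 kcal/mol.

Over 39 counted pairs, made of 40 reactions of this class, by size, the median move is 1.4 kcal/mol for a barrier and 0.5 kcal/mol for a gap, and eight gaps of ten move by 1.1 kcal/mol or less; the order that is called in the gas phase, in 22 pairs, stands in the conductor-like model of acetonitrile in 14, is turned round in none and is too close to call in 8; this pair is among those counted.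

Should a further pair of this class come up, the gap in the gas phase stands for the gap in the conductor-like model of acetonitrile, give or take 1.1 kcal/mol in eight cases of ten; a barrier by itself moves by 1.4 kcal/mol in the median, at least twice as far as a gap (0.5 kcal/mol); what is counted is what the change of medium does to a pair's gap, not the error of the continuum model.

For this pair the gap's move is 0.2 kcal/mol: within the 1.1 kcal/mol that covers eight cases of ten; the 4-acetylphenyl member has the lower barrier in the gas phase; in the conductor-like model of acetonitrile the two are too close to call.

How often such an estimate holds was counted on some computed cases of the class; for further cases it may hold less often.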